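`[H]/[N:5]=[C:2](\C)[C:4](=O)[CH2:8][C:3]#[N:6]`

Two bonds have to be made, C4-N5 and C2-N6, and one has to be given up, C8-C4. The reactant `[H]/[N:5]=[C:2](\C)[C:4](=O)[CH2:8][C:3]#[N:6]` is an open chain. The imine nitrogen N5 is doubly bonded to C2, which carries a methyl group and is joined to the carbonyl carbon C4. C4 in turn holds the methylene carbon C8, and C8 holds the cyano group made of C3 and N6. In the product `C[C:2]1([N:6]=[C:3]=[CH2:8])[NH:5][C:4]1=O` the atoms C2, N5 and C4 make up a three-membered ring that keeps the carbonyl oxygen on C4. The unit of N6, C3 and C8 has left C4 and is now attached to C2 through its nitrogen end. Within that unit C8-C3 rises to a double bond and C3-N6 goes from a triple bond to a double bond. In the ring C2-N5 drops to a single bond. The whole change is written as `[H]/[N:5]=[C:2](\C)[C:4](=O)[CH2:8][C:3]#[N:6]>>C[C:2]1([N:6]=[C:3]=[CH2:8])[NH:5][C:4]1=O`. At the transition state the reacting atoms form a ring of six atoms: C2, N5, C4, C8, C3 and N6.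

The drawn structures leave several things open. Does the ring close while the cyanomethyl unit is still attached to C4? Where on the way does the transition state lie? How high is the barrier?

Two conventions are needed for what follows: bond orders are Wiberg bond orders in the IAO basis and charges are IAO charges; and energies are given in electronic energy at B3LYP-D3(BJ)/def2-SVP in the gas phase, unless something else is named, and a barrier is counted from the minimum at the reactant end of the path.

The place to begin is the reactant end of the path, where the distance from N5 to the carbonyl carbon and the state of the bond that C4 must give up deserve attention. The calculation finds that at 2% of the stretch of the path in which the bonds change the electronic energy at B3LYP-D3(BJ)/def2-SVP in the gas phase is 35.2 kcal/mol above the minimum at the reactant end of the path, with C4-N5 at 2.00 Å (bond order 0.14), C2-N6 at 2.52 Å (0.02), C8-C4 at 1.58 Å (0.89).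

The next thing to settle is the sequence in which the ring closure and the two events of the migration take place. In the computed path, along the path C4-N5 changes before C8-C4. For the two new bonds, along the path C2-N6 lags behind C4-N5. As to the shape of the profile, the path runs in one stage.

The location of the top is the next question, and the transition state comes at 62% of the stretch of the path in which the bonds change. The climb comes out as an 87.4 kcal/mol barrier in electronic energy above the minimum at the reactant end of the path at B3LYP-D3(BJ)/def2-SVP in the gas phase. A single-point energy on the same geometries yields a 91.7 kcal/mol barrier in electronic energy above the minimum at the reactant end of the path at ωB97M-V/def2-TZVP//B3LYP-D3(BJ)/def2-SVP in the gas phase.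

What remains is the side of the path beyond the top. The points to inspect there are the ring bond from C4 to N5, the contact between N6 and C2, and the gap between C4 and the departing methylene carbon. In the optimised path at 77% of the stretch of the path in which the bonds change the electronic energy at B3LYP-D3(BJ)/def2-SVP in the gas phase is 81.1 kcal/mol above the minimum at the reactant end of the path, with C4-N5 at 1.38 Å (bond order 1.06), C2-N6 at 1.76 Å (0.66), C8-C4 at 2.23 Å (0.19).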